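Notes for myself, so I can find this reasoning again. The forecaster could see the two structures, the bonds that change, the level, the medium and what was asked; it could see no number from the calculation.

The reaction as drawn: `FC(F)(F)[N+:3]#[C-:1].CO[c:9]1[n:6][n:11][c:7](OC)[n:5][n:8]1>>CO[C@:9]12/[C:1](=[N:3]\C(F)(F)F)[C@:7](OC)([N:11]=[N:6]1)[N:5]=[N:8]2`

The step drawn here, read from left to right, is a [4+1] cycloaddition of an isocyanide to a 1,2,4,5-tetrazine.

Partner A is `[C-:1]#[N+:3]C(F)(F)F`, which bears C1 and N3, and partner B is `CO[c:9]1[n:6][n:11][c:7](OC)[n:5][n:8]1`, which bears N5, N6, C7, N8, C9 and N11.

Reading the drawing: partner B is a six-membered ring of four nitrogens and two carbons, with a methoxy group on each carbon. C7 and C9 are the ring carbons, and they stand opposite each other. In the product C1 is bonded to both of them, which gives a bicyclic skeleton, and C1-N3 is drawn as a double bond to the nitrogen that bears the trifluoromethyl group. C1-C9 and C1-C7 are the two new bonds. N8-N5 and N11-N6 are drawn double in the product, while C9-N8, C9-N6, N5-C7 and C7-N11 are drawn single.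

Now the forecast, from structures alone. The forecaster reasoned that the four ring nitrogens would leave the ring carbons short of electrons, and that C1 should pass its lone pair into a low-lying ring orbital. It expected the trifluoromethyl group on N3 to weaken C1 as a donor and to raise the barrier. The forecaster thought that the cost of giving up the ring would be paid back by the two new carbon-carbon bonds. The forecaster concluded with one figure for the barrier from that balance. The forecaster reasoned that C7 and C9 would behave alike by symmetry, so that the two forming bonds should come out almost equal in length. The forecaster judged that both bonds should still be stretched beyond a single bond while the ring carbons already puckered, and that the transition state would therefore be central.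

In the calculation, the path runs in one stage. Lengths come next, one forming bond at a time. The optimised transition state has a C1-C9 distance of 2.08 Å at the transition state; the forecast of 2.26 Å for C1-C9 came out 0.18 Å too long. For the bond from C1 to C7 there is a C1-C7 distance of 1.98 Å. The forecast of 2.20 Å for C1-C7 came out 0.22 Å too long. At the other end of the path, the product has a C1-C9 distance of 1.56 Å at the product end of the path and a C1-C7 distance of 1.57 Å.

Then the bonding itself, where by bond order is meant the Wiberg bond order in the IAO basis, by charge the IAO charge, at B3LYP-D3(BJ)/def2-SVP. The forming bonds stand as C1-C9 with a bond order of 0.34 at the transition state and C1-C7 with a bond order of 0.40. The two nitrogen-nitrogen bonds of the ring appear as N8-N5 with a bond order of 1.60 and N11-N6 with a bond order of 1.60. Around C9 the ring has C9-N8 with a bond order of 1.16 and C9-N6 with a bond order of 1.16. Around C7 it has N5-C7 with a bond order of 1.14 and C7-N11 with a bond order of 1.14. The isocyanide end of partner A comes in with C1-N3 with a bond order of 2.33.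

How much of the change is done at this point? C1-C9 has covered 40% of the way to its product bond order, and C1-C7 has covered 47% of the way to its product bond order. The two forming bonds have made 43% of their change in bond order on average, and the computed structure has a synchronicity of 0.91 at the transition state. Where on the path does the transition state sit? The blind forecast that the transition state would be central holds: this is a central transition state.

Now the frontier orbitals. Partner A has the HOMO of partner A at -9.5 eV at B3LYP-D3(BJ)/def2-SVP and the LUMO of partner A at -1.0 eV at B3LYP-D3(BJ)/def2-SVP. Partner B has the HOMO of partner B at -6.4 eV at B3LYP-D3(BJ)/def2-SVP and the LUMO of partner B at -2.9 eV at B3LYP-D3(BJ)/def2-SVP. The gap from the HOMO of partner B to the LUMO of partner A at B3LYP-D3(BJ)/def2-SVP, 5.4 eV, is smaller than the gap from the HOMO of partner A to the LUMO of partner B at B3LYP-D3(BJ)/def2-SVP, 6.6 eV. On the charges, partner A has given up 0.06 e of charge at the transition state, and partner B has taken up 0.06 e of charge at the transition state.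

Energies last. Unless something else is named, barriers are counted from the complex of the two partners and given in electronic energy, in the gas phase, at ωB97M-V/def2-TZVP//B3LYP-D3(BJ)/def2-SVP. The price of reshaping the partners comes straight from the distortion energies: the electronic distortion energy of partner B at B3LYP-D3(BJ)/def2-SVP in the gas phase, 29.0 kcal/mol, is larger than that of partner A, 3.0 kcal/mol. Beside that stands an electronic interaction energy of -13.3 kcal/mol between the two distorted partners at the transition state at B3LYP-D3(BJ)/def2-SVP in the gas phase. The two minima at the ends of the path are separated by a 0.7 kcal/mol reaction energy at ωB97M-V/def2-TZVP//B3LYP-D3(BJ)/def2-SVP in the gas phase, in electronic energy, between the minima at the two ends of the path.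

That leaves the barrier itself. With the saddle point and the minima on both sides kept as optimised at B3LYP-D3(BJ)/def2-SVP, the barrier in electronic energy above the complex of the two partners in the gas phase comes to 24.4 kcal/mol at B3LYP-D3(BJ)/def2-SVP, 25.0 kcal/mol at B3LYP-D3(BJ)/def2-TZVP, 19.1 kcal/mol at PBE0-D3(BJ)/def2-TZVP, 25.4 kcal/mol at ωB97X-D/6-311+G(d,p) and 26.0 kcal/mol at ωB97M-V/def2-TZVP. The blind forecast of 18.0 kcal/mol for the barrier in electronic energy above the complex of the two partners at ωB97M-V/def2-TZVP//B3LYP-D3(BJ)/def2-SVP in the gas phase came out 8.0 kcal/mol too low.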